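Notes to self on the formyl shift in `C/[C:8](N)=[CH:2]\[C@H:3](N)[CH:4]=O>>C[C@:8](N)([CH:4]=O)/[CH:2]=[CH:3]/N`. The forecaster's first thought on seeing the structures was that the formyl carbon would cross a three-carbon allyl unit in a single move. Reading the drawing: C4 is the aldehyde carbon, bonded to C3 in `C/[C:8](N)=[CH:2]\[C@H:3](N)[CH:4]=O` and to C8 in `C[C@:8](N)([CH:4]=O)/[CH:2]=[CH:3]/N`. C3-C4 breaks and C8-C4 forms. C8-C2 drops to a single bond and C3-C2 rises to a double bond. C8 carries a methyl and an amino group, and C3 carries the other amino group. The reacting atoms C8, C2, C3 and C4 form a ring of four atoms at the transition state.

The forecaster reasoned that moving an acyl carbon across three carbons with both partial bonds open would meet orbital constraints, so the climb should be costly. It thought that the amino group on C8 would feed electron density into the allyl unit, and that the amino group on C3 would stabilise whatever positive or radical character might develop there. The carbonyl oxygen was thought to take up some negative charge. The forecaster concluded that these groups should soften the cost without removing it.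

On the look of the saddle point, the forecaster argued that the two changing bonds are of one type and that the enamines on either side should be about equally stabilised, so it expected a central transition state. Both partial bonds were expected to be long. The forecaster expected the forming bond to be the longer of the two, since it thought the methyl and amino groups on C8 would delay bond formation there.

Now the calculation, geometry to start with. The bond being made begins as nothing and ends as a C8-C4 distance of 1.53 Å at the product end of the path. At the optimised saddle point I find a C8-C4 distance of 2.06 Å at the transition state. The forecast of 2.30 Å for C8-C4 was 0.24 Å too long. The bond being given up starts from a C3-C4 distance of 1.52 Å at the reactant end of the path, and the same structure has a C3-C4 distance of 2.08 Å at the transition state. For this second length, the forecast of 2.15 Å for C3-C4 was 0.07 Å too long, which counts as a hit. Side by side, C8-C4 at the transition state, 2.06 Å, and C3-C4, 2.08 Å, are about the same. The structure has a single imaginary frequency of 902i cm-1.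

How far have the bonds come? A convention to keep in mind: bond orders are Wiberg bond orders in the IAO basis and charges are IAO charges, at B3LYP-D3(BJ)/def2-SVP. The migrating carbon is attached through C8-C4 with a bond order of 0.40 at the transition state and C3-C4 with a bond order of 0.39. The allyl backbone shows C3-C2 with a bond order of 1.26 and C8-C2 with a bond order of 1.21. In terms of progress, C8-C4 has covered 42% of the way to its product bond order, while C3-C4 has covered 60% of the way to its product bond order. Also worth noting, on average the two forming and breaking bonds stand at 51% of their change in bond order. As to where the saddle point lies on the path, the blind forecast that the transition state would be central holds: the transition state is central.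

Energies come at the end of these notes. Convention: the level is ωB97M-V/def2-TZVP//B3LYP-D3(BJ)/def2-SVP in the gas phase and the energies are given in electronic energy, unless something else is named; a barrier is counted from the minimum at the reactant end of the path. The two ends of the path are separated by a 1.5 kcal/mol reaction energy in electronic energy between the minima at the two ends of the path at ωB97M-V/def2-TZVP//B3LYP-D3(BJ)/def2-SVP in the gas phase. Two other functionals are worth writing down for later. One gives a barrier of 65.1 kcal/mol in electronic energy above the minimum at the reactant end of the path at B3LYP-D3(BJ)/def2-SVP in the gas phase. Another gives a barrier of 67.6 kcal/mol in electronic energy above the minimum at the reactant end of the path at M06-2X/def2-TZVP//B3LYP-D3(BJ)/def2-SVP in the gas phase. The reference value for these notes is a barrier of 69.8 kcal/mol in electronic energy above the minimum at the reactant end of the path at ωB97M-V/def2-TZVP//B3LYP-D3(BJ)/def2-SVP in the gas phase. The blind forecast of 45.0 kcal/mol for the barrier in electronic energy above the minimum at the reactant end of the path at ωB97M-V/def2-TZVP//B3LYP-D3(BJ)/def2-SVP in the gas phase was 24.8 kcal/mol too low.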